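Which bonds have to be made and which broken in `O=[S:2]1(=O)[CH2:5][CH:9]=[CH:7][CH:6]=[C:1](c2cccnc2)[CH2:4]1>>O=[S:2]=O.c1cncc([C:1](/[CH:6]=[CH:7]\[CH:9]=[CH2:5])=[CH2:4])c1`?

The step drawn here, read from left to right, is a cheletropic loss of sulfur dioxide from a 2,7-dihydrothiepine 1,1-dioxide to a hexa-1,3,5-triene whose middle double bond is cis along the chain.

What is the molecule on the left? `O=S1(=O)CC=CC=C(c2cccnc2)C1` is one seven-membered ring of six carbons and one sulfur, and the sulfur bears two oxygens as a sulfonyl group. One substituent hangs on this ring, a pyridine ring.

What stands on the right? One product is sulfur dioxide, `O=S=O`, which holds the sulfur and its two oxygens. The other is `C=C/C=C\C(=C)c1cccnc1`, an open chain of six carbons with three double bonds and the pyridine ring on it.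

Which bonds are gone? C5-S2 breaks and C4-S2 breaks, the two bonds that hold S2 in the ring. S2 leaves the ring with its two oxygens.

Which bonds are new? No pair of atoms bonded on the right stands unbonded on the left. What is new lies in the chain. C5-C9 rises to a double bond. C9-C7 drops to a single bond. C7-C6 rises to a double bond. C6-C1 drops to a single bond. C1-C4 rises to a double bond.

What sits at the reacting atoms? C5 and C4 are methylene carbons on both sides of the arrow, and each is a terminal carbon of the triene on the right. C1 carries the pyridine ring, bound through a ring carbon that is separated from the pyridine nitrogen by one other carbon.

Energies, geometries and harmonic frequencies alike come from B3LYP-D3(BJ)/def2-SVP, gas phase; the two reaction energies told here are taken between the separate, relaxed molecules of the two sides, as the product side's energy less the reactant side's; throughout this class one molecule becomes two; each species counts as an ideal gas at 1 atm, 298.15 K. This step has an electronic reaction energy of 17.2 kcal/mol; in free energy it stands at -1.2 kcal/mol: a correction of -18.4 kcal/mol. The entropy term alone comes to -15.6 kcal/mol: two molecules move and turn freely where one did, and what was vibration is now free motion; beside the entropy term stands -2.8 kcal/mol of zero-point energy and thermal enthalpy.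

Across all classes, over 8,144 computed steps in which one molecule becomes two (none larger than 24 non-hydrogen atoms), the corrections have their median at -15.1 kcal/mol; -17.1 kcal/mol to -13.3 kcal/mol holds four in five; a step of an unknown class can go by this: take 15.1 kcal/mol off its electronic reaction energy, give or take 2.0 kcal/mol. That margin comes from the steps counted, most of which lose a small molecule, and does not hold for every class: many steps that split a molecule take off about 18 kcal/mol. Set apart as this class, 137 counted steps show a median correction of -18.0 kcal/mol, with -18.7 kcal/mol to -17.6 kcal/mol for four in five; this step lies inside that range. The reaction energy in free energy of a further step of this class is estimated by its electronic reaction energy less 18.0 kcal/mol, the margin being 0.7 kcal/mol, as far as that range reaches from the median; what the margin covers is the correction's spread, not the error of a reaction energy.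

On this step, by the count of molecules alone, 17.2 kcal/mol less 15.1 kcal/mol gives 2.1 kcal/mol, 3.3 kcal/mol from the computed -1.2 kcal/mol: outside the count's margin of 2.0 kcal/mol. With the class's median instead, 17.2 kcal/mol less 18.0 kcal/mol makes -0.8 kcal/mol, 0.4 kcal/mol away from the computed -1.2 kcal/mol, inside the class's margin of 0.7 kcal/mol; the nearer estimate is the class's. With the geometries unchanged, a better level, ωB97M-V/def2-TZVP, gives this step an electronic reaction energy of +23.5 kcal/mol. In free energy that makes +5.1 kcal/mol, which is uphill, not downhill.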